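In `COC(C[CH2:5][N+:3]#[C-:2])OC` the isocyano group sits on the methylene carbon C5. N3 carries the formal positive charge and C2 the formal negative one. C5 is joined through one further methylene carbon to the carbon that bears the two methoxy groups. In `COC(C[CH2:5][C:2]#[N:3])OC` the same chain ends in a cyano group, with C2 bonded to C5.

As drawn, from left to right, this step is a rearrangement of an isocyanide to a nitrile.

The C5-N3 bond breaks and the C5-C2 bond forms in the same step. The forecaster judged the methoxy oxygens too remote to help C5 by direct conjugation. It reasoned that their weak inductive pull and a slight donation from the adjacent methylene carbon would roughly cancel. One would then expect a generic primary alkyl migration. The forecaster reasoned that the barrier should come from distorting the linear carbon-nitrogen-carbon framework and from partial heterolysis of the carbon-nitrogen bond. The forecaster also reasoned that the nitrile should lie well below the charge-separated isocyano linkage, given its conventional triple bond and its strong new carbon-carbon single bond.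

For what follows, unless something else is named, an energy here is an electronic energy at ωB97M-V/def2-TZVP on geometries from B3LYP-D3(BJ)/def2-SVP in the gas phase, and a barrier is counted from the reactant at its lowest located minimum. The calculation gives a 37.7 kcal/mol barrier in electronic energy above the reactant at its lowest located minimum at ωB97M-V/def2-TZVP//B3LYP-D3(BJ)/def2-SVP in the gas phase. On the barrier, the blind forecast of 38.0 kcal/mol for the barrier in electronic energy above the reactant at its lowest located minimum at ωB97M-V/def2-TZVP//B3LYP-D3(BJ)/def2-SVP in the gas phase was 0.3 kcal/mol too high, which counts as a hit. Between the two sides of the step, the calculation finds a reaction energy of -20.5 kcal/mol in electronic energy between the separate, relaxed molecules of the two sides at ωB97M-V/def2-TZVP//B3LYP-D3(BJ)/def2-SVP in the gas phase. The blind forecast of -22.0 kcal/mol for the reaction energy in electronic energy between the separate, relaxed molecules of the two sides at ωB97M-V/def2-TZVP//B3LYP-D3(BJ)/def2-SVP in the gas phase was 1.5 kcal/mol too low, which counts as a hit.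

The bare electronic energy is only the first of several ways to quote this saddle point. Zero-point energy is the vibrational energy that a molecule keeps even in its lowest vibrational state. Including it gives a 35.8 kcal/mol barrier in electronic energy with zero-point energy above the reactant at its lowest located minimum at ωB97M-V/def2-TZVP//B3LYP-D3(BJ)/def2-SVP in the gas phase. Going from electronic energy to electronic energy with zero-point energy at B3LYP-D3(BJ)/def2-SVP in the gas phase lowers the barrier, counted from the reactant at its lowest located minimum, by 1.9 kcal/mol. Enthalpy is the next kind of energy, with a 35.7 kcal/mol barrier in enthalpy above the reactant at its lowest located minimum at ωB97M-V/def2-TZVP//B3LYP-D3(BJ)/def2-SVP in the gas phase. Free energy in the harmonic treatment then gives a 35.9 kcal/mol barrier in free energy (harmonic, 1 atm) above the reactant at its lowest located minimum at ωB97M-V/def2-TZVP//B3LYP-D3(BJ)/def2-SVP in the gas phase. Going from electronic energy to free energy (harmonic, 1 atm) at B3LYP-D3(BJ)/def2-SVP in the gas phase lowers the barrier, counted from the reactant at its lowest located minimum, by 1.8 kcal/mol. With the low modes treated after Grimme, the figure is a 35.8 kcal/mol barrier in free energy (low modes after Grimme, 1 atm) above the reactant at its lowest located minimum at ωB97M-V/def2-TZVP//B3LYP-D3(BJ)/def2-SVP in the gas phase. The other standard state appears in a 35.9 kcal/mol barrier in free energy (harmonic, 1 M) above the reactant at its lowest located minimum at ωB97M-V/def2-TZVP//B3LYP-D3(BJ)/def2-SVP in the gas phase and in a 35.8 kcal/mol barrier in free energy (low modes after Grimme, 1 M) above the reactant at its lowest located minimum at ωB97M-V/def2-TZVP//B3LYP-D3(BJ)/def2-SVP in the gas phase.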